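The ring of atoms in which the bonds change is read straight off the drawing: `Br[C:1]([CH:6]=[CH2:4])=[CH2:7].c1cc(C[CH:9]=[O:3])ccn1>>Br[C:1]1=[CH:6][CH2:4][C@@H:9](Cc2ccncc2)[O:3][CH2:7]1`. Six atoms make it up: C4, C6, C1 and C7 of the diene `[CH2:4]=[CH:6][C:1](=[CH2:7])Br`, with C9 and O3 of the aldehyde `[O:3]=[CH:9]Cc1ccncc1`. As drawn, from left to right, this step is a hetero-Diels-Alder reaction of a diene with a heterodienophile. Two bonds form, C4-C9 and C7-O3. C9-O3 drops to a single bond, as do C4-C6 and C1-C7, and C6-C1 rises to a double bond. The product `Br[C:1]1=[CH:6][CH2:4][C@@H:9](Cc2ccncc2)[O:3][CH2:7]1` holds a six-membered ring with O3 in it, bromine still on C1, and the pyridine ring joined to C9 through a methylene group. The transition state of this path is endo.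

As somebody planning a synthesis, I want one number for the cost of this step, and I soon run into a catch. One saddle point can carry several correct numbers, so what needs asking is plain. How high is the climb? From which starting point is it counted? And how far does the figure move when the method changes on the same structures?

Here the level is ωB97M-V/def2-TZVP//B3LYP-D3(BJ)/def2-SVP in the gas phase, energies are told in electronic energy and a barrier is measured from the separated molecules, save where something else is named. The calculation finds a barrier that comes to 24.2 kcal/mol above the separated molecules, in electronic energy at ωB97M-V/def2-TZVP//B3LYP-D3(BJ)/def2-SVP in the gas phase.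

The two molecules also form a complex, and that minimum at the reactant end of the path is a starting point of its own. Counted from there, the same saddle point carries a barrier that comes to 27.1 kcal/mol above the complex of the two partners, in electronic energy at ωB97M-V/def2-TZVP//B3LYP-D3(BJ)/def2-SVP in the gas phase.

How far apart do the two starting points lie with the method that produced the geometries? Counted from the complex of the two partners the barrier in electronic energy at B3LYP-D3(BJ)/def2-SVP in the gas phase is 4.8 kcal/mol higher than counted from the separated molecules. The depth of the complex is no sharp number here: in a double-zeta basis close partners borrow each other's basis functions, and that lowers both the complex and the transition state by a few kcal/mol against the separated molecules.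

Now comes the choice of method, with every structure left as it stands. In the calculation, the barrier in electronic energy above the separated molecules in the gas phase, always with the saddle point and the minima on both sides as optimised at B3LYP-D3(BJ)/def2-SVP, comes to 18.2 kcal/mol at B3LYP-D3(BJ)/def2-SVP, 20.2 kcal/mol at M06-2X/6-31G(d), 24.2 kcal/mol at M06-2X/def2-TZVP, 21.2 kcal/mol at ωB97X-D/def2-SVP and 24.2 kcal/mol at ωB97M-V/def2-TZVP.

Each of the other methods can then be held against the one that made the geometries. Taking them in turn, from B3LYP-D3(BJ)/def2-SVP to M06-2X/6-31G(d)//B3LYP-D3(BJ)/def2-SVP the barrier, counted from the separated molecules, rises by 2.0 kcal/mol; both barriers are in electronic energy in the gas phase. Next, from B3LYP-D3(BJ)/def2-SVP to M06-2X/def2-TZVP//B3LYP-D3(BJ)/def2-SVP the barrier, counted from the separated molecules, rises by 6.0 kcal/mol; both barriers are in electronic energy in the gas phase. Then, from B3LYP-D3(BJ)/def2-SVP to ωB97X-D/def2-SVP//B3LYP-D3(BJ)/def2-SVP the barrier, counted from the separated molecules, rises by 3.0 kcal/mol; both barriers are in electronic energy in the gas phase.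

Where does the step lead once the ring is closed?

The step shows a reaction energy that comes to -25.7 kcal/mol between the minima at the two ends of the path, in electronic energy at ωB97M-V/def2-TZVP//B3LYP-D3(BJ)/def2-SVP in the gas phase. The same path carries a reaction energy that comes to -23.6 kcal/mol between the minima at the two ends of the path, in electronic energy at B3LYP-D3(BJ)/def2-SVP in the gas phase.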